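Which groups sit on the reacting atoms? The reaction as drawn is `O=[C:4]=[C:9](Cl)Cl.C[Si](C)(C)[C:6]#[CH:8]>>C[Si](C)(C)[C:6]1=[CH:8][C:4](=O)[C:9]1(Cl)Cl`. As drawn, from left to right, this step is a [2+2] cycloaddition of a ketene with an alkyne to a cyclobutenone.

In `O=[C:4]=[C:9](Cl)Cl`, C4 carries the oxygen atom through one double bond and is joined to C9 through a second double bond. C9 carries two chlorine atoms. In `[CH:8]#[C:6][Si](C)(C)C`, a triple bond joins C6 and C8. C6 carries the trimethylsilyl group, whose silicon atom is bonded directly to that carbon and bears three methyl groups, and C8 carries a hydrogen atom.

Which atom of one molecule bonds to which atom of the other? C9, the carbon with the two chlorine atoms, bonds to C6, the carbon with the silyl group: C9-C6 forms. C4, the carbon with the oxygen atom, bonds to C8, the carbon with the hydrogen atom: C4-C8 forms.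

What becomes of the bonds already joining these atoms? C9-C4, double in the ketene, drops to a single bond. C8-C6, triple in the alkyne, becomes a double bond.

What is new in the product? `C[Si](C)(C)[C:6]1=[CH:8][C:4](=O)[C:9]1(Cl)Cl` has a ring of four carbon atoms. In it, C4 is a ketone carbon, C9 bears its two chlorine atoms on a saturated ring position, and C6 and C8 share the ring's double bond.

The two barriers told here count from the separated molecules; in this class two molecules meet at the saddle point; all at B3LYP-D3(BJ)/def2-SVP, geometries and harmonic frequencies too, as ideal gases at 298.15 K and 1 atm each. A Gibbs free energy of activation adds to the electronic barrier the changes in zero-point energy, thermal enthalpy and, times minus the temperature, entropy. This step has an electronic barrier of 6.7 kcal/mol; in free energy it stands at 18.7 kcal/mol: a correction of +12.0 kcal/mol. Two molecules become one unit at the saddle point, so free motion turns into vibration: the entropy term alone comes to +11.9 kcal/mol. +12.0 kcal/mol is the median correction over 73 of the class's steps, and +10.2 kcal/mol to +13.5 kcal/mol holds four in five of them; the step told here lies inside that range. Adding 12.0 kcal/mol to the electronic barrier of each of these steps gave the one in free energy to within 1.8 kcal/mol in at least four cases in five: the margin to keep. 6.7 kcal/mol plus 12.0 kcal/mol makes 18.7 kcal/mol; computed: 18.7 kcal/mol; the gap, 0.0 kcal/mol, lies inside the margin.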